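`C[N+:4](C)([CH2:1][C:9](CC#N)=[CH2:6])[O-:7]`

Two methyl groups and the oxide oxygen O7 sit on the formally positive nitrogen N4 in the step drawn as `C[N+:4](C)([CH2:1][C:9](CC#N)=[CH2:6])[O-:7]>>C[N:4](C)[O:7][CH2:6][C:9](CC#N)=[CH2:1]`. As drawn, from left to right, this step is a [2,3]-Meisenheimer rearrangement of an allylic amine oxide. The fourth substituent on N4 is the methylene carbon C1, and O7 carries the formal negative charge. C1 is joined to C9, an alkene carbon that also bears a cyanomethyl group and is double-bonded to the terminal methylene carbon C6. The chain N4, C1, C9, C6 begins at the nitrogen that bears O7 and ends at a carbon with no substituent beyond its two hydrogens. C6-O7 forms and C1-N4 breaks. In the same step, C6-C9 drops to a single bond and C9-C1 rises to a double bond. In the product `[CH2:1]=[C:9](CC#N)[CH2:6][O:7][N:4](C)C`, N4 is a neutral nitrogen bonded to O7, O7 bears C6 as its new carbon partner, and C1 is now the terminal methylene of the alkene. Counted from the reactant at its lowest located minimum: electronic energies, gas phase, geometries from B3LYP-D3(BJ)/def2-SVP throughout. This step's barrier is 14.8 kcal/mol at B3LYP-D3(BJ)/def2-SVP and 16.5 kcal/mol at B3LYP-D3(BJ)/def2-TZVP: it moves by +1.7 kcal/mol. The median move among 91 steps of its class computed alike is +2.3 kcal/mol; eight of ten of those steps lie between +0.9 kcal/mol and +3.3 kcal/mol: this step lies inside that span. On a next step computed alike the B3LYP-D3(BJ)/def2-SVP barrier and the class's median together estimate the barrier that B3LYP-D3(BJ)/def2-TZVP would give, allowance 1.4 kcal/mol: in eight of ten cases or more a counted step stayed within the allowance. Left as it stands, this step's 14.8 kcal/mol at B3LYP-D3(BJ)/def2-SVP lies 1.7 kcal/mol from its barrier at B3LYP-D3(BJ)/def2-TZVP; adding the median gives 17.1 kcal/mol and leaves 0.6 kcal/mol: within the allowance. The 91 steps counted do not include this step. This step's barrier is better taken from ωB97M-V/def2-TZVP, which on the same geometries gives 24.2 kcal/mol.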